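Which bonds change in `CC(C)(C(=O)C(F)(F)F)[C:9]#[CH:1].C[S:4][OH:3]>>CC(C)(C(=O)C(F)(F)F)[C:9](=[CH2:1])[S@:4](C)=[O:3]`, and what barrier does this step have?

Two bonds have to be made, C1-H3 and C9-S4, and one has to be broken, O3-H3. As drawn, from left to right, this step is a syn addition of a sulfenic acid to an alkyne over five centres, giving the vinyl sulfoxide. The alkyne `[CH:1]#[C:9]C(C)(C)C(=O)C(F)(F)F` has its triple bond between C1 and C9. C1 is the terminal carbon and bears one hydrogen. C9 is bonded to a quaternary carbon that holds two methyl groups and the carbonyl carbon of a ketone, whose other side is a trifluoromethyl group. The partner, the sulfenic acid `C[S:4][OH:3]`, has a sulfur, S4, that bears a methyl group and is bonded to O3, and O3 carries H3. In the vinyl sulfoxide `[CH2:1]=[C:9]([S@:4](C)=[O:3])C(C)(C)C(=O)C(F)(F)F`, C1 and C9 are joined by a double bond, and C1 is a methylene end that holds the former H3 beside its original hydrogen. C9 now bears S4 and the quaternary carbon. S4 bears C9, its methyl group and O3, which has no hydrogen left and is drawn double-bonded to S4.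

Barriers from the separated molecules, in electronic energy, in the gas phase, on geometries optimised at B3LYP-D3(BJ)/def2-SVP. 3.6 kcal/mol at B3LYP-D3(BJ)/def2-SVP, 7.1 kcal/mol at B3LYP-D3(BJ)/def2-TZVP: this step's barrier moves by +3.5 kcal/mol between the two. In its class the 338 steps computed alike have a median move of +1.7 kcal/mol; eight of ten of those steps lie between +1.2 kcal/mol and +2.8 kcal/mol: this step lies over the upper end of that span. What carries over to a next step computed alike is the barrier at B3LYP-D3(BJ)/def2-SVP plus the class's median, with an allowance of 1.1 kcal/mol, as an estimate of the barrier at B3LYP-D3(BJ)/def2-TZVP: eight of ten or more of the counted steps lay inside. The bare distance between this step's two barriers is 3.5 kcal/mol; the sum with the median, 5.3 kcal/mol, is 1.8 kcal/mol off, outside the allowance. This step belongs to the 338 steps counted.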